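Let us put both partners on the board and read them as drawn. The first is `c1ccc([C:9]#[N+:7][CH2-:8])cc1`. It has a phenyl ring on C9, a triple bond from C9 to the positively charged N7, and on the other side of N7 a methylene carbon, C8, that carries the negative formal charge. The second is `FC(F)(F)[C:6]#[CH:2]`, an alkyne with the trifluoromethyl group on C6 and nothing but a hydrogen on C2. The product is `FC(F)(F)[C:6]1=[CH:2][CH2:8][N:7]=[C:9]1c1ccccc1`, a ring of five atoms in which the phenyl group and the trifluoromethyl group end up on neighbouring carbons.

What has to happen to get there? C9-C6 forms, joining the two substituted carbons. C8-C2 forms, joining the methylene end to the alkyne carbon that bears the hydrogen. Inside the alkyne, the triple bond C6-C2 is drawn as a double bond in the product, and so is the triple bond C9-N7 inside the first partner. We also see that the formal charges on N7 and C8 are gone in the ring.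

So we have our questions. Where on the way from the partners to the ring does the transition state lie? How long are the two new bonds there, and how much bonding is in them? How high is the barrier? And do the bonds change in one go, or is there a pause on the way?

Two conventions, and then we walk. For everything about bonding, by bond order is meant the Wiberg bond order in the IAO basis. For the energies, what follows is electronic energy at B3LYP-D3(BJ)/def2-SVP in the gas phase wherever nothing else is named, with each barrier counted from the complex of the two partners.

We start from the reactant end and ask for the top of the climb. According to the calculation, the transition state comes at 23% of the stretch of the path in which the bonds change. What we want to look at there are the two gaps between the partners, one at the phenyl-bearing carbon and one at the methylene carbon: at 23% of the stretch of the path in which the bonds change the electronic energy at B3LYP-D3(BJ)/def2-SVP in the gas phase is 3.2 kcal/mol above the complex of the two partners, with C9-C6 at 2.51 Å (bond order 0.17), C8-C2 at 2.52 Å (0.19). As for the two new bonds against each other, at the transition state, C8-C2 and C9-C6 are about equally far along. On the position of this saddle point, judged by how far the bond changes have come, the transition state is early.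

That gives us the height along the path itself, which is a 3.2 kcal/mol barrier in electronic energy above the complex of the two partners at B3LYP-D3(BJ)/def2-SVP in the gas phase. On the same geometries, the second method yields a 4.4 kcal/mol barrier in electronic energy above the complex of the two partners at ωB97M-V/def2-TZVP//B3LYP-D3(BJ)/def2-SVP in the gas phase.

Next we ask about the shape of what comes after the top. Is there any plateau, any place where one contact is made and the other still waits? In the computed path, along the path the bonds change in one stage. For the midpoints of the two new bonds we have one statement each. For the bond at the methylene end, C8-C2 is half changed at 46% of the stretch of the path in which the bonds change. For the bond between the substituted carbons, C9-C6 is half changed at 54% of that stretch.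

Now we move on toward the product end and look at the same two distances again, and at where the energy stands once the ring is taking its form: at 73% of the stretch of the path in which the bonds change the electronic energy at B3LYP-D3(BJ)/def2-SVP in the gas phase is 40.6 kcal/mol below the complex of the two partners, with C9-C6 at 2.02 Å (bond order 0.75), C8-C2 at 1.71 Å (0.90).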